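`CC(=O)[C:2]#[N+:1][O-:7].C[C:5](C)=[S:3]`

The bonds to make and break here run between the labelled atoms N1, C2, S3, C5 and O7 of `CC(=O)[C:2]#[N+:1][O-:7].C[C:5](C)=[S:3]>>CC(=O)[C:2]1=[N:1][O:7][C:5](C)(C)[S:3]1`. As drawn, from left to right, this step is a 1,3-dipolar cycloaddition of a nitrile oxide to a thiocarbonyl group. Two molecules stand on the left. One of them, `CC(=O)[C:2]#[N+:1][O-:7]`, is a nitrile oxide: C2 is triple-bonded to N1, N1 bears a formal plus charge, and O7, singly bonded to N1, bears a formal minus charge. An acetyl group sits on C2. The other molecule, `C[C:5](C)=[S:3]`, is thioacetone, with two methyl groups on C5 and a double bond from C5 to S3. One molecule stands on the right, `CC(=O)[C:2]1=[N:1][O:7][C:5](C)(C)[S:3]1`, an uncharged five-membered ring. Two bonds are new on that side, and each joins an atom of one starting molecule to an atom of the other. C2-S3 forms between the nitrile carbon and the sulfur. O7-C5 forms between the oxygen and the thiocarbonyl carbon. S3-C5 drops to a single bond. C2-N1 goes from a triple bond to a double bond. The drawing of the product carries no formal charge on N1 or O7. In that ring, C5 holds both O7 and S3, and S3 bridges C5 and C2. The level is B3LYP-D3(BJ)/def2-SVP in the gas phase, for geometries and harmonic frequencies too; both reaction energies are differences between the separate, relaxed molecules of the two sides, product side less reactant side; throughout this class two molecules become one; 298.15 K, every species an ideal gas at 1 atm. The correction of this step is +17.3 kcal/mol: its reaction energy is -43.6 kcal/mol in electronic energy and -26.3 kcal/mol in free energy. Two molecules end as one, so free motion has turned into vibration: the entropy term alone comes to +15.3 kcal/mol; zero-point energy and thermal enthalpy make up the other +2.0 kcal/mol of the correction. Class aside, over 22,021 computed steps in which two molecules become one, none larger than 28 non-hydrogen atoms, +18.1 kcal/mol is the median correction, and from +16.1 kcal/mol to +19.7 kcal/mol lie four in five; for a step whose class is not counted, that gives: electronic reaction energy plus 18.1 kcal/mol, margin 2.0 kcal/mol. The margin is too narrow for some kinds of joining, though, whose correction is only about 15 kcal/mol. In this class by itself 71 steps are counted: a median correction of +16.5 kcal/mol, with four in five from +15.3 kcal/mol to +18.0 kcal/mol; this step's own correction lies inside that range. To estimate the reaction energy in free energy of a further step of this class, add 16.5 kcal/mol to its electronic reaction energy and allow 1.5 kcal/mol, that range's farthest reach from its median; both margins are on the correction between the two kinds of energy, neither on the level's own error. On this step, by the count of molecules alone, -43.6 kcal/mol plus 18.1 kcal/mol gives -25.5 kcal/mol, 0.8 kcal/mol from the computed -26.3 kcal/mol: inside the count's margin of 2.0 kcal/mol. With the class known, -43.6 kcal/mol plus 16.5 kcal/mol comes to -27.1 kcal/mol, which leaves 0.8 kcal/mol to the computed -26.3 kcal/mol, inside the class's margin of 1.5 kcal/mol; the two estimates are equally close. For steps much like this one the more reliable ωB97M-V/def2-TZVP puts the electronic reaction energy about 7 kcal/mol lower than B3LYP-D3(BJ)/def2-SVP does, which would make it about -51 kcal/mol for this step.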